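Bonds to make and break in `C/[N+:5]([CH2-:7])=[CH:2]/[C:8](C)=O.CC[C:3]#[CH:4]>>CC[C:3]1=[CH:4][C@@H:2]([C:8](C)=O)[N:5](C)[CH2:7]1`: C2-C4 and C7-C3 form, and the list of breaking bonds is empty. The step drawn here, read from left to right, is a 1,3-dipolar cycloaddition of an azomethine ylide to an alkyne. On the left, the ylide has the formal positive charge on N5, which holds a methyl group, a double bond to C2 and a single bond to C7. C7 is a methylene end with the formal negative charge. C2 has one hydrogen and the acetyl group, attached through its carbonyl carbon C8. The partner is a terminal alkyne: C4 is the alkyne end with its hydrogen, C3 carries the ethyl group, and C4-C3 is a triple bond. On the right stands one neutral molecule, a five-membered ring made of N5, C2, C4, C3 and C7, with both formal charges gone. In that ring, C4-C3 is a double bond, and N5 and C2 are joined by a single bond. C2 now has four different partners, namely N5, C4, C8 and its hydrogen, and the product is drawn with one configuration at this stereocentre. The geometries come from B3LYP-D3(BJ)/def2-SVP and stay the same at both levels; by reaction energy is meant the difference between the separate, relaxed molecules of the two sides; electronic energies in the gas phase are used throughout. From M06-2X/def2-TZVP to ωB97M-V/def2-TZVP this step's reaction energy goes from -66.0 kcal/mol to -71.0 kcal/mol; the shift is -5.0 kcal/mol. Within the class, over 482 counted steps, the median shift is -5.5 kcal/mol and eight of ten fall between -6.7 kcal/mol and -4.3 kcal/mol; this step is among those counted and lies inside that span. For a further step of this class, the estimate of the reaction energy at ωB97M-V/def2-TZVP is the value at M06-2X/def2-TZVP less 5.5 kcal/mol, allowing 1.2 kcal/mol (how far the span above reaches from its median); the margin is on the shift between the two levels alone, not on how accurate either level is. On this step: -66.0 kcal/mol less 5.5 kcal/mol gives -71.5 kcal/mol, where ωB97M-V/def2-TZVP gives -71.0 kcal/mol, a gap of 0.5 kcal/mol, inside the margin.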